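`CC(=O)[C:1](C)=[N+:3]=[N-:8].CS(=O)(=O)[C:7]#[N:5]`

Question: what does this step do to its atoms, and how high is its barrier?

The ring of atoms in which the bonds change has five members at the saddle point, C1, N3, N8, N5 and C7, and these atoms come from the two molecules of `CC(=O)[C:1](C)=[N+:3]=[N-:8].CS(=O)(=O)[C:7]#[N:5]>>CC(=O)[C@@:1]1(C)[N:3]=[N:8][N:5]=[C:7]1S(C)(=O)=O`.

The step drawn here, read from left to right, is a 1,3-dipolar cycloaddition of a diazo compound to a cyano group.

In the diazo compound `CC(=O)[C:1](C)=[N+:3]=[N-:8]`, C1 bears a methyl group and an acetyl group. C1 is joined by a double bond to N3, which carries the formal positive charge, and N3 is joined by a double bond to the end atom N8, which carries the formal negative charge. In the partner `CS(=O)(=O)[C:7]#[N:5]`, the cyano group has C7 joined to N5 by a triple bond, and C7 bears a methylsulfonyl group. C1-C7 forms between the two carbons, and N8-N5 forms between the two end nitrogens. C1-N3 drops to a single bond, and C7-N5 is a double bond in the product. New in `CC(=O)[C@@:1]1(C)[N:3]=[N:8][N:5]=[C:7]1S(C)(=O)=O` is a five-membered ring with no formal charges, in which C1 bears four single bonds, to the methyl group, the acetyl group, N3 and C7, and is a stereocentre as drawn.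

The two barriers told here count from the separated molecules; in this class two molecules meet at the saddle point; all at B3LYP-D3(BJ)/def2-SVP in the gas phase, the geometries and harmonic frequencies too. To the electronic barrier is added the change in zero-point energy, the energy that a molecule's vibrations keep even at absolute zero. This step's barrier goes from 4.3 kcal/mol in electronic energy to 5.5 kcal/mol with zero-point energy: by +1.2 kcal/mol. Four in five of 57 counted steps of the class show a correction from +0.9 kcal/mol to +1.8 kcal/mol, median +1.4 kcal/mol; this step's correction lies inside that range. The electronic barrier of a further step, raised by 1.4 kcal/mol, estimates the barrier with zero-point energy; the margin, 0.5 kcal/mol, was enough for at least four in five counted steps. The rule's answer for this step is 5.7 kcal/mol, the calculated barrier 5.5 kcal/mol; they part by 0.2 kcal/mol: inside the margin.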